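The question is how high the barrier of `CC[C:2](C)=[N+:8]=[N-:7].C/[CH:3]=[CH:4]\CC#N>>CC[C@@:2]1(C)[N:8]=[N:7][C@H:3](C)[C@@H:4]1CC#N` is, and what the word barrier stands for in each kind of energy.

In the diazo compound `CC[C:2](C)=[N+:8]=[N-:7]`, C2 carries a methyl and an ethyl group and is bonded to N8, with N7 at the end of the chain. In the alkene `C/[CH:3]=[CH:4]\CC#N`, C3 carries a methyl group and C4 carries a methylene group that leads to the cyano group.

As drawn, from left to right, this step is a 1,3-dipolar cycloaddition of a diazo compound to an alkene.

The new bonds C2-C4 and N7-C3 form, while C2-N8 and C4-C3 each drop to a single bond. The product `CC[C@@]1(C)N=N[C@H](C)[C@@H]1CC#N` holds a ring of five atoms with a nitrogen-nitrogen double bond inside it.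

The forecaster reasoned that the methyl and ethyl groups on C2 would push electron density into the dipole. It reasoned that the cyano group would pull only inductively from one methylene away. It expected the intrinsic reactivity of the dipole to govern the step. From the structures one would expect the substitution on both partners and the missing conjugative activation to put the barrier a bit above that of the parent case. The forecaster reasoned that two new sigma bonds and a ring would repay the loss of the carbon-carbon pi bond and the cumulated diazo system. It expected the substituents and the ring to trim that release relative to the unsubstituted case.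

Unless the sentence names something else, read every energy as electronic energy at ωB97M-V/def2-TZVP on geometries from B3LYP-D3(BJ)/def2-SVP in the gas phase and every barrier as measured from the separated molecules.

The calculation finds an 11.3 kcal/mol barrier at ωB97M-V/def2-TZVP//B3LYP-D3(BJ)/def2-SVP in the gas phase, in electronic energy, above the separated molecules.

The blind forecast of 21.0 kcal/mol for the barrier in electronic energy above the separated molecules at ωB97M-V/def2-TZVP//B3LYP-D3(BJ)/def2-SVP in the gas phase was 9.7 kcal/mol too high.

Zero-point energy is the vibrational energy that a molecule keeps even at absolute zero. With this term included, the saddle point stands at a 12.8 kcal/mol barrier at ωB97M-V/def2-TZVP//B3LYP-D3(BJ)/def2-SVP in the gas phase, in electronic energy with zero-point energy, above the separated molecules.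

Enthalpy comes next, with a 12.0 kcal/mol barrier at ωB97M-V/def2-TZVP//B3LYP-D3(BJ)/def2-SVP in the gas phase, in enthalpy, above the separated molecules.

Free energy then brings a 27.1 kcal/mol barrier at ωB97M-V/def2-TZVP//B3LYP-D3(BJ)/def2-SVP in the gas phase, in free energy (harmonic, 1 atm), above the separated molecules.

Treating the low modes after Grimme gives a 27.1 kcal/mol barrier at ωB97M-V/def2-TZVP//B3LYP-D3(BJ)/def2-SVP in the gas phase, in free energy (low modes after Grimme, 1 atm), above the separated molecules.

A change of standard state gives a 25.2 kcal/mol barrier at ωB97M-V/def2-TZVP//B3LYP-D3(BJ)/def2-SVP in the gas phase, in free energy (harmonic, 1 M), above the separated molecules.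

With both choices made, the same saddle point carries a 25.2 kcal/mol barrier at ωB97M-V/def2-TZVP//B3LYP-D3(BJ)/def2-SVP in the gas phase, in free energy (low modes after Grimme, 1 M), above the separated molecules.

Where does the step lead?

The path ends with a -37.3 kcal/mol reaction energy at ωB97M-V/def2-TZVP//B3LYP-D3(BJ)/def2-SVP in the gas phase, in electronic energy, between the minima at the two ends of the path.

It also has a -28.1 kcal/mol reaction energy at B3LYP-D3(BJ)/def2-SVP in the gas phase, in electronic energy, between the minima at the two ends of the path.

The separated molecules give a -42.9 kcal/mol reaction energy at ωB97M-V/def2-TZVP//B3LYP-D3(BJ)/def2-SVP in the gas phase, in electronic energy, between the separate, relaxed molecules of the two sides.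

The blind forecast of -30.0 kcal/mol for the reaction energy in electronic energy between the separate, relaxed molecules of the two sides at ωB97M-V/def2-TZVP//B3LYP-D3(BJ)/def2-SVP in the gas phase was 12.9 kcal/mol too high.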